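How high is the barrier in `COC(=O)[C:9]1=[C:5](C(F)F)[CH2:6][N:2]=[N:8][CH2:7]1>>COC(=O)[C:9]([C:5](C(F)F)=[CH2:6])=[CH2:7].[N:2]#[N:8]`, and what does the top of that path look like?

The forecaster thought of the leaving dinitrogen at once, and it reasoned that such a fragment should make the step strongly downhill. Let us read the structures the way that forecaster had to, with nothing but the drawing in hand. The ring on the left has six members. Going round it one meets C9, C5, C6, N2, N8 and C7. N2 and N8 are joined by a double bond, and C5-C9 is the carbon-carbon double bond of the ring. C5 carries the difluoromethyl group, while C9 carries the ester group. On the right stand an open chain with methylene ends at C6 and C7, and dinitrogen. To get there, C6-N2 and C7-N8 break, C5-C9 drops to a single bond, and C6-C5 and C9-C7 each rise to a double bond.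

As drawn, from left to right, this step is a retro-Diels-Alder loss of dinitrogen from a 3,6-dihydropyridazine to a diene.

The forecaster reasoned that a step this downhill should have a transition state that comes early. It thought that the two carbon-nitrogen bonds would need only some stretching before the gain from the nitrogen triple bond and the new diene took over. From that stretching the forecaster inferred a figure for the barrier as well. The two ends of the ring were expected to differ a little. The forecaster mistakenly argued that the ester group on C9 could delocalize the allylic character building there as C7-N8 loosened, when in fact C9 is the middle carbon of that allyl unit and such character builds at its ends, C7 and C5. It expected C7-N8 to be the longer of the two bonds at the top of the path. The difluoromethyl group on C5 was thought to withdraw inductively and to conjugate in a different way, so C6-N2 should trail a little. The forecaster concluded that the loss of nitrogen would remain the main factor in all of this.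

Now to the calculation, which we can take in three parts: the energy, the two lengths, and then the look of the top of the path. For the energies, barriers are counted from the reactant at its lowest located minimum; unless something else is named they are given in electronic energy with zero-point energy, in the gas phase, at ωB97M-V/def2-TZVP//B3LYP-D3(BJ)/def2-SVP. The height of this step comes out as an 11.2 kcal/mol barrier in electronic energy with zero-point energy above the reactant at its lowest located minimum at ωB97M-V/def2-TZVP//B3LYP-D3(BJ)/def2-SVP in the gas phase. The blind forecast of 26.0 kcal/mol for the barrier in electronic energy with zero-point energy above the reactant at its lowest located minimum at ωB97M-V/def2-TZVP//B3LYP-D3(BJ)/def2-SVP in the gas phase came out 14.8 kcal/mol too high. The overall balance of the step is a reaction energy in electronic energy with zero-point energy between the separate, relaxed molecules of the two sides at ωB97M-V/def2-TZVP//B3LYP-D3(BJ)/def2-SVP in the gas phase that comes to -38.7 kcal/mol.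

The path has a single stage. The next question is how the two carbon-nitrogen bonds stretch along it. One of them lies on the side of the difluoromethyl group. The path takes this bond from C6-N2 measuring 1.50 Å at the reactant end of the path to C6-N2 measuring 1.90 Å at the transition state. The forecast of 2.02 Å for C6-N2 came out 0.12 Å too long, which counts as a hit. The bond on the ester side runs from C7-N8 measuring 1.50 Å at the reactant end of the path to C7-N8 measuring 1.77 Å at the transition state. The forecast of 2.10 Å for C7-N8 came out 0.33 Å too long. Set side by side, C6-N2 at the transition state, 1.90 Å, is longer than C7-N8, 1.77 Å. The guess that C7-N8 would be the longer bond, with C6-N2 trailing, did not hold.

Now the bond orders. By bond order is meant the Wiberg bond order in the IAO basis, by charge the IAO charge, at B3LYP-D3(BJ)/def2-SVP. For the two outgoing bonds the calculation has a bond order of 0.53 for C6-N2 at the transition state and a bond order of 0.62 for C7-N8. Between the nitrogens stands a bond order of 2.38 for N8-N2. Along the carbon chain come a bond order of 1.33 for C6-C5, a bond order of 1.24 for C9-C7 and a bond order of 1.44 for C5-C9.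

The charges can be read in pairs, atom by atom. The calculation sets a charge of -0.08 e on N8 at the reactant end of the path beside a charge of -0.04 e on N8 at the transition state. The other nitrogen shows a charge of -0.08 e on N2 at the reactant end of the path and a charge of -0.04 e on N2 at the transition state. One methylene end has a charge of -0.19 e on C6 at the reactant end of the path and a charge of -0.22 e on C6 at the transition state. Its counterpart has a charge of -0.19 e on C7 at the reactant end of the path and a charge of -0.19 e on C7 at the transition state.

That leaves the look of the top of the path. C6-N2 has made 44% of its change in bond order, and C7-N8 has made 35% of its change in bond order. On average the two breaking bonds stand at 40% of their change in bond order. The blind forecast that the transition state would be early holds: the saddle point is early.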